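What sits on the reacting atoms can be read straight off the drawing: `O=[N+]([O-])/[CH:4]=[CH:5]/[CH:8]=[CH2:3].CCC(=O)/[CH:6]=[CH:9]/C>>CCC(=O)[C@@H:6]1[C@H:4]([N+](=O)[O-])[CH:5]=[CH:8][CH2:3][C@H:9]1C`. In the left-hand molecule the nitro group stands directly on C4, at one end of the four-carbon chain, and C3 at the other end is a bare methylene end. In the right-hand molecule the propanoyl group stands on C6 and a methyl group on C9. C3-C9 and C4-C6 are the new bonds, so the carbon with the nitro group ends up next to the carbon with the propanoyl group, in a six-membered ring. In that ring C8-C5 rises to a double bond, and C3-C8, C5-C4 and C9-C6 each drops to a single bond. As drawn, from left to right, this step is a Diels-Alder reaction.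

At the saddle point the reacting atoms form a ring of six atoms, in the endo shape, with the propanoyl group as the reference group, and s-cis at the carbonyl group on C6. That saddle point and the minima on both sides were optimised at B3LYP-D3(BJ)/def2-SVP, and each other level is a single point on those geometries. A chemist planning this step wants two numbers. How high is the barrier to making these bonds? How much energy comes out between the two sides? And how far do those numbers differ from level to level?

The setting, unless another is named: electronic energy, B3LYP-D3(BJ)/def2-SVP, the gas phase, with a barrier measured from the separated molecules. The first figure for the climb is a barrier of 8.1 kcal/mol in electronic energy above the separated molecules at B3LYP-D3(BJ)/def2-SVP in the gas phase. Across the whole step the calculation has a reaction energy of -41.3 kcal/mol in electronic energy between the separate, relaxed molecules of the two sides at B3LYP-D3(BJ)/def2-SVP in the gas phase.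

Now the other levels, one functional after another. The first two use one functional with two basis sets. On the first basis set the step has a barrier of 10.6 kcal/mol in electronic energy above the separated molecules at M06-2X/6-31G(d)//B3LYP-D3(BJ)/def2-SVP in the gas phase. The same single point carries a reaction energy of -47.8 kcal/mol in electronic energy between the separate, relaxed molecules of the two sides at M06-2X/6-31G(d)//B3LYP-D3(BJ)/def2-SVP in the gas phase. Set against B3LYP-D3(BJ)/def2-SVP, M06-2X/6-31G(d)//B3LYP-D3(BJ)/def2-SVP raises the barrier, counted from the separated molecules, by 2.5 kcal/mol; both barriers are in electronic energy in the gas phase.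

On the second basis set the climb comes out as a barrier of 14.7 kcal/mol in electronic energy above the separated molecules at M06-2X/def2-TZVP//B3LYP-D3(BJ)/def2-SVP in the gas phase. Across the step there is a reaction energy of -41.3 kcal/mol in electronic energy between the separate, relaxed molecules of the two sides at M06-2X/def2-TZVP//B3LYP-D3(BJ)/def2-SVP in the gas phase. Set against B3LYP-D3(BJ)/def2-SVP, M06-2X/def2-TZVP//B3LYP-D3(BJ)/def2-SVP raises the barrier, counted from the separated molecules, by 6.6 kcal/mol; both barriers are in electronic energy in the gas phase.

Another functional comes next, again with two basis sets. The first of this pair gives a barrier of 12.4 kcal/mol in electronic energy above the separated molecules at ωB97X-D/def2-SVP//B3LYP-D3(BJ)/def2-SVP in the gas phase. For the two sides of the step it has a reaction energy of -49.7 kcal/mol in electronic energy between the separate, relaxed molecules of the two sides at ωB97X-D/def2-SVP//B3LYP-D3(BJ)/def2-SVP in the gas phase. Set against B3LYP-D3(BJ)/def2-SVP, ωB97X-D/def2-SVP//B3LYP-D3(BJ)/def2-SVP raises the barrier, counted from the separated molecules, by 4.3 kcal/mol; both barriers are in electronic energy in the gas phase.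

The second of the pair puts the climb at a barrier of 17.3 kcal/mol in electronic energy above the separated molecules at ωB97X-D/def2-TZVP//B3LYP-D3(BJ)/def2-SVP in the gas phase. The step as a whole carries a reaction energy of -41.2 kcal/mol in electronic energy between the separate, relaxed molecules of the two sides at ωB97X-D/def2-TZVP//B3LYP-D3(BJ)/def2-SVP in the gas phase. Set against B3LYP-D3(BJ)/def2-SVP, ωB97X-D/def2-TZVP//B3LYP-D3(BJ)/def2-SVP raises the barrier, counted from the separated molecules, by 9.2 kcal/mol; both barriers are in electronic energy in the gas phase.

A last functional remains, on one basis set. Here the saddle point stands at a barrier of 10.8 kcal/mol in electronic energy above the separated molecules at PBE0-D3(BJ)/def2-TZVP//B3LYP-D3(BJ)/def2-SVP in the gas phase. The step as a whole comes to a reaction energy of -43.5 kcal/mol in electronic energy between the separate, relaxed molecules of the two sides at PBE0-D3(BJ)/def2-TZVP//B3LYP-D3(BJ)/def2-SVP in the gas phase. Set against B3LYP-D3(BJ)/def2-SVP, PBE0-D3(BJ)/def2-TZVP//B3LYP-D3(BJ)/def2-SVP raises the barrier, counted from the separated molecules, by 2.7 kcal/mol; both barriers are in electronic energy in the gas phase.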